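`C[N+:5](=[CH2:8])[N-:3]C(=O)C(F)(F)F.FC(F)[C:7]#[CH:1]>>C[N:5]1[CH2:8][C:7](C(F)F)=[CH:1][N:3]1C(=O)C(F)(F)F`

`C[N+:5](=[CH2:8])[N-:3]C(=O)c1ccccc1.FC(F)[C:7]#[CH:1]>>C[N:5]1[CH2:8][C:7](C(F)F)=[CH:1][N:3]1C(=O)c1ccccc1`

The two reactions shown share their class: either one, taken from left to right as drawn, is a 1,3-dipolar cycloaddition of an azomethine imine to an alkyne.

In the trifluoromethyl member and the phenyl member alike, one molecule on the left-hand side is the same alkyne: C7 carries the difluoromethyl group and is triply bonded to C1, which carries a hydrogen. Beside it stands the azomethine imine. Its N5 carries a methyl group and a formal positive charge, is double-bonded to the methylene carbon C8, and is singly bonded to N3. N3 carries a formal negative charge and a carbonyl group. The right-hand side of each reaction is a single molecule without formal charges, a five-membered ring of N5, C8, C7, C1 and N3. The ring holds two bonds that the left-hand side lacks: C8-C7 forms and N3-C1 forms. C8-N5 drops to a single bond, and C7-C1 drops to a double bond. No two atoms bonded on the left-hand side are parted on the right-hand side. The one changed group is attached to the carbonyl carbon: a trifluoromethyl group in the trifluoromethyl member, a phenyl ring in the phenyl member. On both sides of each reaction that carbonyl carbon is bonded to N3, and it separates the changed group from N3.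

Reactants and products keep their gas-phase structures, and the solvent model is applied to these in a single-point calculation; a reaction energy is, for both members, the difference between the separate, relaxed molecules of the two sides, left-hand side subtracted from right-hand side; which member has the lower, that is the more negative, reaction energy is said only for differences above 1.0 kcal/mol; the four reaction energies are electronic energies, computed at B3LYP-D3(BJ)/def2-SVP.

Taken in the gas phase, the reaction energy is -66.1 kcal/mol in the trifluoromethyl member's case and -67.2 kcal/mol in the phenyl member's; the phenyl member's reaction energy is the lower of the two, by 1.1 kcal/mol.

For the reaction energy in a conductor-like polarizable continuum model of toluene the calculation returns -63.1 kcal/mol for the trifluoromethyl member and -64.6 kcal/mol for the phenyl member, so that the phenyl member lies 1.5 kcal/mol lower.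

The difference, the phenyl member's reaction energy less the trifluoromethyl member's, is itself a reaction energy: that of a formal exchange, the phenyl member's reaction run forwards and the trifluoromethyl member's run backwards.

As the medium changes, the trifluoromethyl member's reaction energy shifts by +3.0 kcal/mol, the phenyl member's by +2.6 kcal/mol; with its sign, the difference is -1.1 kcal/mol before and -1.5 kcal/mol after the change, 0.4 kcal/mol apart.

In this class, where 263 pairs of 257 reactions are counted, a pair's difference changes by a median of 0.3 kcal/mol, against 3.1 kcal/mol for a reaction energy alone, both as sizes; in eight pairs out of ten the change is 0.7 kcal/mol or less; of 197 pairs with a lower member in the gas phase, that member is still the lower in the conductor-like model of toluene in 191, the other one in none, and the call is too close in 6; this pair is one of the pairs counted for the class.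

If a further pair from the class is to be judged, carry the difference in the gas phase over unchanged; eight times out of ten the difference in the conductor-like model of toluene lies within 0.7 kcal/mol of that; of the 197 ranked pairs the ranking survives in 191; for a single reaction energy the median shift is 3.1 kcal/mol: at least twice a difference's 0.3 kcal/mol; the accuracy of the continuum model is not what these counts test.

The rule, applied to this pair, misses by 0.4 kcal/mol, within the 0.7 kcal/mol allowed; the phenyl member stays the lower member, in the gas phase and in the conductor-like model of toluene.

How often such an estimate holds was counted on some computed cases of the class; for further cases it may hold less often.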